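`O=[C:4]([N:8]=[N+:5]=[N-:6])[c:1]1cccc(-c2ccoc2)c1`

Let us draw the seven azides side by side and start with what sits on the reacting atoms. Every member carries the same unit on a benzene ring: the ring carbon C1 bears the carbonyl carbon C4, and C4 bears the azide chain N8, N5, N6. The 3-furyl member shows it all in one line: `O=[C:4]([N:8]=[N+:5]=[N-:6])[c:1]1cccc(-c2ccoc2)c1>>[N:6]#[N:5].O=[C:4]=[N:8][c:1]1cccc(-c2ccoc2)c1`. Reading across the arrow, C1-N8 forms, C1-C4 breaks and N8-N5 breaks. C4-N8 rises to a double bond, N5-N6 rises to a triple bond, and N5 and N6 leave as dinitrogen. What varies is one group on the ring, and in all seven it stands meta to C1 and bonds to none of the reacting atoms.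

We can sort the groups by the atom that joins them to the ring. Propyl, isopropyl and methoxymethyl join through a saturated carbon, and methoxymethyl carries an oxygen on that carbon. Phenoxy and methoxycarbonyloxy join through oxygen, as in `[N-]=[N+]=NC(=O)c1cccc(Oc2ccccc2)c1` and `COC(=O)Oc1cccc(C(=O)N=[N+]=[N-])c1`. Propanoyl joins through a ketone carbon, and 3-furyl through a carbon of a five-membered ring.

What should a group in that place do to the barrier? The forecaster reasoned that C1 would give up electron density as it bridges C4 and N8, and that the barrier should fall as the ring grows richer in electrons. It expected the groups to act mainly by inductive push or pull from the meta position. The two plain alkyl groups should then give the lowest barriers, with the branched isopropyl marginally below propyl. Methoxymethyl should come next, its donation weakened by the oxygen. The 3-furyl group was expected to sit in the middle. Phenoxy should lie above it, and methoxycarbonyloxy should lie higher still. Propanoyl should stand above all of these as the clearest electron-withdrawing group.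

Before any energy goes on the board, we fix the convention: energies are given in electronic energy at ωB97M-V/def2-TZVP//B3LYP-D3(BJ)/def2-SVP in the gas phase, unless something else is named, and a barrier is counted from the reactant at its lowest located minimum. Turning to the seven barriers themselves, the blind forecast that the barriers would rise in the order the isopropyl member, the propyl member, the methoxymethyl member, the 3-furyl member, the phenoxy member, the methoxycarbonyloxy member and the propanoyl member stays open: the calculation does not settle it: in rising order of the barrier in electronic energy above the reactant at its lowest located minimum at ωB97M-V/def2-TZVP//B3LYP-D3(BJ)/def2-SVP in the gas phase: the phenoxy member, 31.7 kcal/mol, and the methoxymethyl member, 31.8 kcal/mol, and the 3-furyl member, 31.9 kcal/mol, and the isopropyl member, 31.9 kcal/mol, and the methoxycarbonyloxy member, 31.9 kcal/mol, and the propyl member, 31.9 kcal/mol, and the propanoyl member, 32.1 kcal/mol, about the same. Across the series we write down a range of 0.4 kcal/mol between the lowest and the highest value of the barrier in electronic energy above the reactant at its lowest located minimum at ωB97M-V/def2-TZVP//B3LYP-D3(BJ)/def2-SVP in the gas phase in the series. Next to it goes a range of 0.4 kcal/mol between the lowest and the highest value of the barrier in electronic energy above the reactant at its lowest located minimum at B3LYP-D3(BJ)/def2-SVP in the gas phase in the series.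

Now the reaction energies. In rising order of the reaction energy in electronic energy between the separate, relaxed molecules of the two sides at ωB97M-V/def2-TZVP//B3LYP-D3(BJ)/def2-SVP in the gas phase: the methoxycarbonyloxy member, -53.2 kcal/mol, and the phenoxy member, -53.1 kcal/mol, and the methoxymethyl member, -53.0 kcal/mol, and the propyl member, -53.0 kcal/mol, and the 3-furyl member, -52.9 kcal/mol, and the isopropyl member, -52.9 kcal/mol, and the propanoyl member, -52.7 kcal/mol, about the same.

We need one more convention: bond orders are Wiberg bond orders in the IAO basis and charges are IAO charges, at B3LYP-D3(BJ)/def2-SVP. With that in place, we ask where the saddle point sits along the path. The transition state is early in all seven members. We take the 3-furyl member as our example: C1-N8 stands at 16% of its change in bond order at the transition state of the 3-furyl member, C1-C4 stands at 22% of its change in bond order, and N8-N5 stands at 65% of its change in bond order. The optimised structure has C1-N8 at 2.12 Å. For the propanoyl member, at the transition state of the propanoyl member, N8-N5 is further along than C1-N8. We finish with the methoxymethyl member, where C1-C4 stands at 21% of its change in bond order at the transition state of the methoxymethyl member, and N8-N5 is further along than C1-C4 at the transition state of the methoxymethyl member.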